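`C[B-:9](C)([CH2:8][CH:4]=[CH2:5])[N+:6](C)=[CH2:7]`

Boron atom B9 carries two methyl groups, an allyl group bound through C8, and the nitrogen atom N6. The drawing puts a formal negative charge on B9 and a formal positive charge on N6. N6 also carries a methyl group and is joined by a double bond to the methylene carbon C7. At the other end of the allyl group, the methylene carbon C5 is joined by a double bond to C4. The reaction as drawn is `C[B-:9](C)([CH2:8][CH:4]=[CH2:5])[N+:6](C)=[CH2:7]>>C[B:9](C)[N:6](C)[CH2:7][CH2:5][CH:4]=[CH2:8]`. The step drawn here, read from left to right, is a transfer of the allyl group from boron to the imine carbon within the adduct of an allylborane with an imine, over a ring of six, giving an aminoborane.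

One bond forms, C5-C7, and one breaks, C8-B9. C4-C8 rises to a double bond, while C5-C4 drops to a single bond. N6-C7 also drops to a single bond. The product as drawn carries no formal charges. At the saddle point the reacting atoms form a ring of six atoms in a chair: they lie roughly as in the chair form of cyclohexane, not as in its boat form.

How high does this saddle point stand? From which minimum is its height counted, and what becomes of the number when the level of theory or the medium is changed? For what follows, the level is ωB97M-V/def2-TZVP//B3LYP-D3(BJ)/def2-SVP in the gas phase and the energies are given in electronic energy, unless something else is named; a barrier is counted from the reactant at its lowest located minimum. The calculation finds a barrier of 6.7 kcal/mol in electronic energy above the reactant at its lowest located minimum at ωB97M-V/def2-TZVP//B3LYP-D3(BJ)/def2-SVP in the gas phase. The reactant is a single molecule, so the count starts from a minimum of that molecule. The minimum at the reactant end of the path is a starting point of its own, and the step has a barrier of 6.7 kcal/mol in electronic energy above the minimum at the reactant end of the path at ωB97M-V/def2-TZVP//B3LYP-D3(BJ)/def2-SVP in the gas phase.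

The next setting is the level of theory. With the geometries kept, the barrier in electronic energy above the reactant at its lowest located minimum in the gas phase, always with the saddle point and the minima on both sides as optimised at B3LYP-D3(BJ)/def2-SVP, comes to 3.8 kcal/mol at B3LYP-D3(BJ)/def2-SVP, 3.3 kcal/mol at B3LYP-D3(BJ)/6-31G(d), 5.8 kcal/mol at M06-2X/def2-TZVP, 3.3 kcal/mol at PBE0-D3(BJ)/def2-TZVP and 6.7 kcal/mol at ωB97M-V/def2-TZVP. Each of these values can be set against the level of the geometries themselves. Going from B3LYP-D3(BJ)/def2-SVP to M06-2X/def2-TZVP//B3LYP-D3(BJ)/def2-SVP, in electronic energy in the gas phase, raises the barrier, counted from the reactant at its lowest located minimum, by 2.0 kcal/mol. Going from B3LYP-D3(BJ)/def2-SVP to B3LYP-D3(BJ)/6-31G(d)//B3LYP-D3(BJ)/def2-SVP, in electronic energy in the gas phase, moves the barrier, counted from the reactant at its lowest located minimum, by 0.5 kcal/mol, which counts as about the same, and going from B3LYP-D3(BJ)/def2-SVP to PBE0-D3(BJ)/def2-TZVP//B3LYP-D3(BJ)/def2-SVP, in electronic energy in the gas phase, moves the barrier, counted from the reactant at its lowest located minimum, by 0.5 kcal/mol, which counts as about the same.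

The last setting is the medium, with two continuum models for each of two solvents. For the first solvent, going from the gas phase to a conductor-like polarizable continuum model of acetonitrile at B3LYP-D3(BJ)/def2-SVP, in electronic energy, raises the barrier, counted from the reactant at its lowest located minimum, by 1.6 kcal/mol, and going from the gas phase to the SMD (solvation model based on density) continuum model of acetonitrile at B3LYP-D3(BJ)/def2-SVP, in electronic energy, raises the barrier, counted from the reactant at its lowest located minimum, by 1.7 kcal/mol. For the second solvent, going from the gas phase to a conductor-like polarizable continuum model of toluene at B3LYP-D3(BJ)/def2-SVP, in electronic energy, moves the barrier, counted from the reactant at its lowest located minimum, by 0.9 kcal/mol, which counts as about the same, and going from the gas phase to the SMD (solvation model based on density) continuum model of toluene at B3LYP-D3(BJ)/def2-SVP, in electronic energy, moves the barrier, counted from the reactant at its lowest located minimum, by 0.8 kcal/mol, which counts as about the same.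

The path leads to the aminoborane `[CH2:8]=[CH:4][CH2:5][CH2:7][N:6](C)[B:9](C)C`, in which N6 holds B9 and C7 is bonded to C5. The path shows a -26.8 kcal/mol reaction energy in electronic energy between the minima at the two ends of the path at B3LYP-D3(BJ)/def2-SVP in the gas phase. The step has a -27.1 kcal/mol reaction energy in electronic energy between the minima at the two ends of the path at ωB97M-V/def2-TZVP//B3LYP-D3(BJ)/def2-SVP in the gas phase.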